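Two bonds have to break in `C[c:9]1[n:5][n:1][n:3](-c2ccc(-c3ccccc3F)cc2)[n:8]1>>C[C:9]#[N+:8][N-:3]c1ccc(-c2ccccc2F)cc1.[N:5]#[N:1]`: C9-N5 and N3-N1. No new bond between separate atoms is drawn here. The ring on the left is five-membered, with four nitrogens and one carbon. Its carbon carries the methyl group, and one ring nitrogen carries the fluorinated biphenyl group. Now follow the labels. N1 and N5 leave the ring as one molecule, and N1-N5 is drawn there as a triple bond. C9, N8 and N3 stay joined as a chain, with C9-N8 drawn as a triple bond, a formal positive charge on N8 and a formal negative charge on N3. As drawn, from left to right, this step is a loss of dinitrogen from a 2,5-disubstituted tetrazole to a nitrile imine.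

So what do you want to know? How high is the saddle point between these two ends? And when somebody quotes you "the barrier", which number do they mean? Let us take one convention and then move away from it, one change at a time. What follows is electronic energy at ωB97M-V/def2-TZVP on geometries from B3LYP-D3(BJ)/def2-SVP in the gas phase wherever nothing else is named, with each barrier counted from the minimum at the reactant end of the path. This step has a barrier of 46.7 kcal/mol in electronic energy above the minimum at the reactant end of the path at ωB97M-V/def2-TZVP//B3LYP-D3(BJ)/def2-SVP in the gas phase.

Start with the vibrations. What does zero-point energy do? The calculation arrives at a barrier of 43.1 kcal/mol in electronic energy with zero-point energy above the minimum at the reactant end of the path at ωB97M-V/def2-TZVP//B3LYP-D3(BJ)/def2-SVP in the gas phase. Next comes enthalpy, with a barrier of 43.8 kcal/mol in enthalpy above the minimum at the reactant end of the path at ωB97M-V/def2-TZVP//B3LYP-D3(BJ)/def2-SVP in the gas phase. Then you reach free energy, and the harmonic treatment yields a barrier of 42.6 kcal/mol in free energy (harmonic, 1 atm) above the minimum at the reactant end of the path at ωB97M-V/def2-TZVP//B3LYP-D3(BJ)/def2-SVP in the gas phase.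

What about the soft vibrations? The treatment of low modes after Grimme gives each vibration an entropy between that of a harmonic oscillator and that of a free rotor, closer to the rotor the softer the vibration, while zero-point energy and enthalpy stay harmonic. With that treatment you read a barrier of 42.5 kcal/mol in free energy (low modes after Grimme, 1 atm) above the minimum at the reactant end of the path at ωB97M-V/def2-TZVP//B3LYP-D3(BJ)/def2-SVP in the gas phase.

And the standard state? Change it, and the harmonic treatment yields a barrier of 42.6 kcal/mol in free energy (harmonic, 1 M) above the minimum at the reactant end of the path at ωB97M-V/def2-TZVP//B3LYP-D3(BJ)/def2-SVP in the gas phase. The treatment of low modes then stands at a barrier of 42.5 kcal/mol in free energy (low modes after Grimme, 1 M) above the minimum at the reactant end of the path at ωB97M-V/def2-TZVP//B3LYP-D3(BJ)/def2-SVP in the gas phase.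

Now keep the geometries as they are and change the level alone. The barrier in electronic energy above the minimum at the reactant end of the path in the gas phase, always with the saddle point and the minima on both sides as optimised at B3LYP-D3(BJ)/def2-SVP, comes to 38.9 kcal/mol at B3LYP-D3(BJ)/def2-SVP, 38.3 kcal/mol at B3LYP/6-31G(d), 45.3 kcal/mol at M06-2X/def2-TZVP, 46.2 kcal/mol at ωB97X-D/6-311+G(d,p) and 46.7 kcal/mol at ωB97M-V/def2-TZVP. How does each level compare with the one that made the geometries? In the first comparison, set against B3LYP-D3(BJ)/def2-SVP, B3LYP/6-31G(d)//B3LYP-D3(BJ)/def2-SVP moves the barrier, counted from the minimum at the reactant end of the path, by 0.6 kcal/mol, which counts as about the same, both in electronic energy in the gas phase. In the second, set against B3LYP-D3(BJ)/def2-SVP, M06-2X/def2-TZVP//B3LYP-D3(BJ)/def2-SVP raises the barrier, counted from the minimum at the reactant end of the path, by 6.4 kcal/mol, both in electronic energy in the gas phase. In the third, set against B3LYP-D3(BJ)/def2-SVP, ωB97X-D/6-311+G(d,p)//B3LYP-D3(BJ)/def2-SVP raises the barrier, counted from the minimum at the reactant end of the path, by 7.3 kcal/mol, both in electronic energy in the gas phase.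

Where does the step lead? The path has a reaction energy in electronic energy between the minima at the two ends of the path at B3LYP-D3(BJ)/def2-SVP in the gas phase that comes to 18.1 kcal/mol. It also has a reaction energy in electronic energy between the minima at the two ends of the path at ωB97M-V/def2-TZVP//B3LYP-D3(BJ)/def2-SVP in the gas phase that comes to 20.1 kcal/mol.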